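In `C/[N:3]=[CH:6]/[O:9][C:4](=O)c1cccc(C(F)(F)F)c1>>C[N:3]([CH:6]=[O:9])[C:4](=O)c1cccc(C(F)(F)F)c1`, the bond to be made is N3-C4 and the bond to be broken is O9-C4. As drawn, from left to right, this step is a Mumm rearrangement. The reactant is an open-chain molecule built along the atoms N3, C6, O9 and C4: N3 carries a methyl group and is doubly bonded to C6, C6 carries one hydrogen and is singly bonded to O9, and O9 is singly bonded to the acyl carbon C4. C4 is a carbonyl carbon, and its remaining bond goes to a benzene ring. That ring bears a trifluoromethyl group meta to C4. This group stands outside the bonds that change, as do the methyl group on N3, the hydrogen on C6 and the carbonyl oxygen on C4. Reactant and product are isomers: every atom stays in the molecule. Between the two structures the acyl carbon C4 changes partner, passing from O9 to N3, an atom two bonds away from O9 through C6. O9-C4 breaks and N3-C4 forms in the same step. The two remaining changes lie in the chain between those atoms: C6-O9 rises to a double bond and C6-N3 drops to a single bond. In the product, an imide, N3 bears three groups: the methyl group, the acyl group through the new bond to C4, and a formyl group in which C6 keeps its hydrogen and O9 is now the carbonyl oxygen. On geometries from B3LYP-D3(BJ)/def2-SVP throughout: electronic energies in the gas phase, with barriers from the reactant at its lowest located minimum. This step's barrier is 24.6 kcal/mol at B3LYP/def2-SVP and 22.8 kcal/mol at B3LYP-D3(BJ)/def2-SVP: it moves by -1.8 kcal/mol. In its class, 52 steps computed alike, the same change comes to -0.9 kcal/mol in the median and to between -1.8 kcal/mol and +0.3 kcal/mol in eight of ten: this step lies at the lower edge of that span. What to allow for on a next step of this class computed alike: 1.2 kcal/mol around the barrier at B3LYP/def2-SVP with the class's median added, as in eight of ten or more of these steps. For this step the sum is 23.7 kcal/mol and the barrier at B3LYP-D3(BJ)/def2-SVP 22.8 kcal/mol: 0.9 kcal/mol apart, within the allowance; taken as it is, the barrier at B3LYP/def2-SVP misses that at B3LYP-D3(BJ)/def2-SVP by 1.8 kcal/mol; this step is one of the 52 steps counted.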